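Look at the step on the board with me: `C[N-:9][N+:2]#[C:3]c1ccc(F)cc1.CO[C:4]#[CH:1]>>CO[c:4]1[c:3](-c2ccc(F)cc2)[n:2][n:9](C)[cH:1]1`. The forecaster's first thought on seeing these structures was that the new ring would be aromatic and that this should make the addition an easy one.

Before we follow that thought, let us read the drawing together. The step drawn here, read from left to right, is a 1,3-dipolar cycloaddition of a nitrile imine to an alkyne. Partner A is `C[N-:9][N+:2]#[C:3]c1ccc(F)cc1`, which bears N2, C3 and N9, and partner B is `[CH:1]#[C:4]OC`, which bears C1 and C4. In partner A, N9 carries a methyl group, C3 carries the fluorophenyl ring, and N2 stands between them. In partner B, C4 carries the methoxy group and C1 carries a hydrogen. Which bonds have to appear? Two bonds form, C3-C4 and N9-C1. The product holds a five-membered ring with two neighbouring nitrogen atoms. On the right of the drawing, the methoxy group and the fluorophenyl ring stand on neighbouring ring atoms, and the methyl group stands on a ring nitrogen.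

Now back to the forecaster. How hard should this addition be? The forecaster reasoned that partner A would sit high in energy. And which way round do the partners meet here? The forecaster reasoned that the methoxy group would make C1 the electron-rich carbon and C4 the electron-poor one. It reasoned that C3 would be the electrophilic end of partner A and N9 the nucleophilic end. The forecaster concluded that this orientation would pair like with like. It expected the barrier to stand somewhat above that of the best-matched orientation. And what of the transition state? The forecaster reasoned that the step would release a great deal of energy, and that the transition state should therefore be early. It expected both forming bonds to be still long there. It also reasoned that the carbon end of partner A would be the more reactive end, so C3-C4 should be slightly the shorter of the two.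

Now open the calculation and go through it item by item. The calculation finds a saddle point with a single imaginary frequency of 312i cm-1. Start with the carbon-carbon contact: the optimised structure has a C3-C4 distance of 2.35 Å at the transition state, and the forecast of 2.25 Å for C3-C4 was 0.10 Å too short, which counts as a hit. Move over to the nitrogen end, where you find an N9-C1 distance of 2.49 Å. The forecast of 2.38 Å for N9-C1 was 0.11 Å too short, which counts as a hit. Compare the finished ring, with a C3-C4 distance of 1.43 Å at the product end of the path and an N9-C1 distance of 1.37 Å.

Distances are one measure, and bond orders are another. By bond order is meant the Wiberg bond order in the IAO basis, by charge the IAO charge, at B3LYP-D3(BJ)/def2-SVP. How far have the new bonds come? The saddle point carries a C3-C4 bond order of 0.20 at the transition state and an N9-C1 bond order of 0.17. Inside the partners you read a C3-N2 bond order of 2.02 and a C4-C1 bond order of 2.55. C3-C4 stands at 16% of its change in bond order, and N9-C1 stands at 14% of its change in bond order. The two forming bonds have made 15% of their change in bond order on average. The blind forecast that the transition state would be early holds: this is an early transition state.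

What about the two bonds side by side? At the transition state, C3-C4 and N9-C1 are about equally far along, and the calculation assigns a synchronicity of 0.92 at the transition state. In the motion across the saddle point, C3-C4 makes up 59% of the stretching of the two forming bonds in the imaginary mode, and N9-C1 makes up 41% of the stretching of the two forming bonds in the imaginary mode. Along the path the bonds change in one stage.

That leaves the energy, so first the convention. Unless something else is named, an energy here is an electronic energy at ωB97M-V/def2-TZVP on geometries from B3LYP-D3(BJ)/def2-SVP in the gas phase, and a barrier is counted from the separated molecules. For the whole step, read from left to right, you get a reaction energy of -118.0 kcal/mol in electronic energy between the separate, relaxed molecules of the two sides at ωB97M-V/def2-TZVP//B3LYP-D3(BJ)/def2-SVP in the gas phase. What does it cost to bring the two partners into their saddle-point shapes, and what comes back from their contact? The 7.9 kcal/mol of electronic energy to distort partner A, the 6.9 kcal/mol of electronic energy to distort partner B and the electronic interaction energy of -11.7 kcal/mol between them add up to the barrier of 3.1 kcal/mol in electronic energy above the separated molecules at B3LYP-D3(BJ)/def2-SVP in the gas phase. And how high is the saddle point across the methods? Keeping the structures of the saddle point and of the minima on both sides as B3LYP-D3(BJ)/def2-SVP gave them, the barrier in electronic energy above the separated molecules in the gas phase is 3.1 kcal/mol at B3LYP-D3(BJ)/def2-SVP, 7.9 kcal/mol at B3LYP/6-31G(d), 6.5 kcal/mol at M06-2X/6-311+G(d,p), 5.4 kcal/mol at PBE0-D3(BJ)/def2-TZVP and 6.7 kcal/mol at ωB97M-V/def2-TZVP. The blind forecast of 11.0 kcal/mol for the barrier in electronic energy above the separated molecules at ωB97M-V/def2-TZVP//B3LYP-D3(BJ)/def2-SVP in the gas phase was 4.3 kcal/mol too high.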